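The groups on and next to the reacting atoms can be read directly from the labelled reaction, `C[C:6](=[O:4])[C@@H:8](c1ccncc1)[SiH:9](C)C>>C/[C:6]([O:4][SiH:9](C)C)=[CH:8]\c1ccncc1`. As drawn, from left to right, this step is a 1,3-shift of a silyl group from carbon to oxygen. The reactant is a ketone whose carbonyl carbon, C6, bears a methyl group and is double-bonded to the oxygen O4. The third partner of C6 is C8, the carbon next to the carbonyl group. C8 is a stereocentre with four different substituents: C6, one hydrogen, the silicon Si9 and a pyridine ring. This six-membered ring has one ring nitrogen and is joined to C8 through the ring carbon opposite that nitrogen. Besides its bond to C8, Si9 bears one hydrogen and two methyl groups, and all three stay on it in the product. O4 is bonded to C6 alone in the reactant. The four reacting atoms therefore form the chain Si9, C8, C6, O4, with the two carbons between the silicon and the oxygen. Along this chain, Si9-O4 forms and Si9-C8 breaks, while C8-C6 rises to a double bond and C6-O4 drops to a single bond. No bond of the pyridine ring or of the methyl groups is among those that change. The product is a silyl enol ether in which O4 bridges C6 and Si9, C6 bears the methyl group and O4 beside its new double bond to C8, and C8 bears its hydrogen and the pyridine ring and is no longer a stereocentre. The geometries come from B3LYP-D3(BJ)/def2-SVP; the barriers, electronic energies in the gas phase, count from the reactant at its lowest located minimum. The barrier of this step: 28.1 kcal/mol at B3LYP/def2-SVP; 30.1 kcal/mol at B3LYP-D3(BJ)/def2-SVP; the move, +2.0 kcal/mol. Eight of ten of the 83 steps of its class computed alike show a move between +0.1 kcal/mol and +1.7 kcal/mol, with a median of +1.0 kcal/mol: this step lies over the upper end of that span. What to allow for on a next step of this class computed alike: 0.9 kcal/mol around the barrier at B3LYP/def2-SVP with the class's median added, as in eight of ten or more of these steps. For this step the sum did not come within the allowance: 29.1 kcal/mol, 1.0 kcal/mol from its barrier at B3LYP-D3(BJ)/def2-SVP; with nothing added the two barriers lie 2.0 kcal/mol apart; this step is one of the 83 steps counted.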